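`C[C@@H:9]1[C:8](=O)[CH:3]=[C:1]1c1cccnc1>>C/[CH:9]=[C:1](\c1cccnc1)[CH:3]=[C:8]=O`

`C[Si](C)(C)O[C:1]1=[CH:3][C:8](=O)[C@H:9]1C>>C[Si](C)(C)O/[C:1](=[CH:9]\C)[CH:3]=[C:8]=O`

As drawn, from left to right, either reaction is an electrocyclic ring opening of a cyclobutenone to a vinylketene.

One change separates the two structures: the group on C1, a pyridine ring joined through a ring carbon in the 3-pyridyl member and a trimethylsiloxy group joined through its oxygen in the trimethylsiloxy member. The rest of the drawing is shared. Each reactant is a four-membered ring holding one ketone and one ring double bond. Going round by labels: C1 carries the varied group and is double-bonded to C3; C3 carries a hydrogen and is bonded to the carbonyl carbon C8; C8 is bonded to C9; C9 carries a methyl group and a hydrogen, is a stereocentre, and is bonded to C1. Both members change the same bonds. C8-C9 breaks, and that opens the ring. No new bond forms between atoms that were apart. C3-C1 drops to a single bond. C8-C3 rises to a double bond, and C1-C9 rises to a double bond as well. Note for position: C1 is no end of the breaking bond, but it is bonded to C9, which is one end, so the varied group sits next to that bond. Products are open-chain vinylketenes: the ketene unit runs over C3, C8 and the oxygen, and the alkene C1-C9 carries the methyl group on C9 and the varied group on C1.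

No structure is optimised anew for the other kind of energy: geometries and harmonic frequencies are those of B3LYP-D3(BJ)/def2-SVP; for either member a barrier is the height above the reactant at its lowest located minimum; all barriers here come from one level, B3LYP-D3(BJ)/def2-SVP, in the gas phase; no lower barrier is named where the two lie within 1.0 kcal/mol; the zero-point-corrected energy is the electronic energy plus the zero-point energy of the harmonic vibrations.

In electronic energy one finds a barrier of 25.0 kcal/mol for the 3-pyridyl member and of 23.4 kcal/mol for the trimethylsiloxy member, a gap of 1.6 kcal/mol with the trimethylsiloxy member as the lower.

The 3-pyridyl member comes to a barrier of 23.2 kcal/mol in the zero-point-corrected energy, the trimethylsiloxy member to one of 21.5 kcal/mol, a gap of 1.7 kcal/mol with the trimethylsiloxy member as the lower.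

The 3-pyridyl member's barrier moves by -1.8 kcal/mol from electronic energy to the zero-point-corrected energy, the trimethylsiloxy member's by -1.9 kcal/mol: the gap (the trimethylsiloxy member's barrier less the 3-pyridyl member's) goes from -1.6 kcal/mol to -1.7 kcal/mol and so moves by 0.1 kcal/mol.

For the 350 pairs counted in this class, which 307 reactions make up, a gap moves by 0.1 kcal/mol in the median where a barrier moves by 1.7 kcal/mol (sizes alone), and by 0.2 kcal/mol or less in eight pairs of ten; among the 237 pairs with a called gap in electronic energy the order is the same in the zero-point-corrected energy for 230, the other way round for none and too close to call for 7; the count takes in this pair too.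

As for a further pair of this class, carry the gap over from electronic energy to the zero-point-corrected energy unchanged and allow 0.2 kcal/mol, which covers eight cases of ten; a barrier by itself moves by 1.7 kcal/mol in the median, at least twice as far as a gap (0.1 kcal/mol); the 0.2 kcal/mol comes from the spread of the gaps' moves and says nothing of the error of the harmonic treatment.

This pair's gap moves by 0.1 kcal/mol, within the allowance of 0.2 kcal/mol; the order of the two holds, with the trimethylsiloxy member the lower in electronic energy as in the zero-point-corrected energy.

How often such an estimate holds was counted on some computed cases of the class; for further cases it may hold less often.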